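What happens, bond by bond, in the step `CCC(=O)/[C:3](C)=[S+:7]/[O-:9].CS[CH:1]=[CH2:5]>>CCC(=O)[C@@:3]1(C)[S:7][O:9][C@@H:1](SC)[CH2:5]1`, and how high is its barrier?

The ring in which the bonds change runs from C3 to S7, O9, C1, C5 and back to C3, five atoms in all. As drawn, from left to right, this step is a 1,3-dipolar cycloaddition of a sulfine (a thiocarbonyl oxide) to an alkene. This sulfine has two forms, and this step starts from the one with the larger group on carbon across from the oxygen; its barrier and reaction energy count from that form alone. Here partner A is `CCC(=O)/[C:3](C)=[S+:7]/[O-:9]`, which bears C3, S7 and O9, and partner B is `[CH2:5]=[CH:1]SC`, which bears C1 and C5.

Read from the drawing, S7 is the middle atom of the dipole, with a formal positive charge, and O9 carries a formal negative charge. C3 bears a methyl group and the carbonyl carbon of a propanoyl group. C1 bears the methylthio group, and C5 is the methylene end of the alkene. Two bonds form, C3-C5 and O9-C1. C3-S7 drops to a single bond, and C5-C1 drops to a single bond. This leaves several questions open. Does one new bond run ahead of the other? Which partner gives electrons? What does the bending of each partner cost, how high is the barrier, and where does the step end?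

Now the saddle point, an endo structure with the propanoyl carbonyl group s-trans to the C3-S7 double bond. Charges are IAO charges and bond orders are Wiberg bond orders in the IAO basis, at B3LYP-D3(BJ)/def2-SVP. How long are the two new bonds here? The optimised structure has C3-C5 at 1.91 Å and O9-C1 at 2.93 Å at the transition state. The product carries a C3-C5 distance of 1.57 Å at the product end of the path and an O9-C1 distance of 1.41 Å.

How far has each new bond come? C3-C5 has made 58% of its change in bond order at the transition state, and O9-C1 has made 16% of its change in bond order. Along the path O9-C1 lags behind C3-C5, and the computed structure has a synchronicity of 0.43 at the transition state. Is there an intermediate on the way? The path runs in two stages through a single transition state, with no minimum between them. And where between reactant and product does the saddle point lie? This is an early transition state.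

Which way does charge move between the partners? Partner B has given up 0.26 e of charge at the transition state, and partner A has taken up 0.26 e of charge at the transition state.

The question of height comes next. For the energies, what follows is free energy (harmonic, 1 atm) at ωB97M-V/def2-TZVP on geometries from B3LYP-D3(BJ)/def2-SVP in the gas phase, with each barrier counted from the complex of the two partners, wherever nothing else is named. The calculation places the saddle point at a barrier of 24.6 kcal/mol above the complex of the two partners, in free energy (harmonic, 1 atm) at ωB97M-V/def2-TZVP//B3LYP-D3(BJ)/def2-SVP in the gas phase.

What does it cost, in electronic energy, to bend each partner into its shape at the saddle point, and what comes back from their contact? The 18.9 kcal/mol of electronic energy to distort partner A, the 13.7 kcal/mol of electronic energy to distort partner B and the electronic interaction energy of -29.6 kcal/mol between them add up to the barrier of 3.0 kcal/mol in electronic energy above the separated molecules at B3LYP-D3(BJ)/def2-SVP in the gas phase.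

Where does the step end? The path closes with a reaction energy that comes to -19.4 kcal/mol between the minima at the two ends of the path, in free energy (harmonic, 1 atm) at ωB97M-V/def2-TZVP//B3LYP-D3(BJ)/def2-SVP in the gas phase.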